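On seeing `[O:2]=[CH:4]OC1[CH2:3][CH2:9]1` drawn next to `[OH:2][CH2:4]OC1[CH:3]=[CH:9]1`, the forecaster thought of a double hydrogen transfer. The drawn structures show what has to happen. H3 leaves ring carbon C3, so C3-H3 breaks, and C4-H3 forms at the formyl carbon. H9 leaves the neighbouring ring carbon C9, so C9-H9 breaks, and O2-H9 forms at the carbonyl oxygen. C3-C9 rises to a double bond, and O2-C4 drops to a single bond. The reacting atoms C3, H3, C4, O2, H9 and C9 form a ring of six atoms.

The forecaster reasoned that turning a cyclopropane into a cyclopropene would cost a great deal of energy. It thought that the change at the carbonyl group would pay back only a small part of that cost. The forecaster argued that two strong bonds to hydrogen would have to be broken at carbons with nothing to help them, so the barrier should be very high. Because the step should cost so much energy, the forecaster expected a late transition state. The forecaster held that a bond from oxygen to hydrogen should form more readily than a bond from carbon to hydrogen, so O2-H9 was expected to stand closer to its final length than C4-H3.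

Now the calculation, geometry first. The saddle point shows lengths of 1.47 Å for C4-H3 and 1.04 Å for O2-H9 and 1.34 Å for C3-H3 and 1.75 Å for C9-H9 at the transition state. For reference, the finished bonds in the product show a C4-H3 distance of 1.11 Å at the product end of the path and an O2-H9 distance of 0.97 Å.

How far each bond has gone is a matter of bond orders, and the bond orders are of Wiberg's kind, in the IAO basis and the charges are IAO charges. For the hydrogen that goes to oxygen, O2-H9 has covered 80% of the way to its product bond order at the transition state, and C9-H9 has covered 83% of the way to its product bond order. For the hydrogen that goes to carbon, C4-H3 has covered 43% of the way to its product bond order, and C3-H3 has covered 46% of the way to its product bond order. Over all of them, on average the four forming and breaking bonds stand at 63% of their change in bond order. As for the course of events, along the path the bonds change in one stage, and along the path C4-H3 lags behind O2-H9. The charges at the saddle point come out as a charge of 0.31 e on H9 at the transition state and a charge of 0.07 e on H3.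

Next the energies, with the convention stated once: barriers are counted from the minimum at the reactant end of the path; unless something else is named they are given in electronic energy, in the gas phase, at B3LYP-D3(BJ)/def2-SVP. The calculation gives a reaction energy of 49.6 kcal/mol in electronic energy between the minima at the two ends of the path at B3LYP-D3(BJ)/def2-SVP in the gas phase. For the climb itself, the same saddle point gives a barrier in electronic energy above the minimum at the reactant end of the path in the gas phase of 87.2 kcal/mol at M06-2X/def2-TZVP, 88.2 kcal/mol at ωB97M-V/def2-TZVP and 85.2 kcal/mol at B3LYP-D3(BJ)/def2-SVP.

That leaves the guesses, one at a time. On the height of the climb, the blind forecast of 80.0 kcal/mol for the barrier in electronic energy above the minimum at the reactant end of the path at B3LYP-D3(BJ)/def2-SVP in the gas phase came out 5.2 kcal/mol too low. On where the saddle point lies along the path, the blind forecast that the transition state would be late holds: the transition state is late. On the new bond at the formyl carbon, the blind forecast of 1.35 Å for C4-H3 at the transition state came out 0.12 Å too short, which counts as a hit. On the new bond at the oxygen, the forecast of 1.15 Å for O2-H9 came out 0.11 Å too long, which counts as a hit.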